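Look at the board with me and start from the two structures: `C/[N:7]=[CH:8]/[CH-:4][N+:9]#[C:5]c1ccc(Cl)cc1>>C[n:7]1[cH:8][cH:4][n:9][c:5]1-c1ccc(Cl)cc1`. The step drawn here, read from left to right, is a ring closure of a C-imidoyl nitrile ylide to an imidazole. What sits at the two atoms that have to meet? On N7 you find a methyl group, and on C5 a para-chlorophenyl ring. What lies between those two atoms on the left? N7 is double-bonded to C8, and C8 carries one hydrogen and is singly bonded to C4. C4 carries one hydrogen and the formal negative charge. Its other neighbour is N9, which bears the formal positive charge and is triple-bonded to C5. What do you see on the right? A neutral imidazole, in which those five atoms make up a five-membered ring. Where did the formal charges go? The product as drawn carries none. Which bond is new? C5-N7 forms, and no bond breaks. And the bonds that were already there? C8-N7 drops to a single bond, C4-C8 rises to a double bond, and C5-N9, a triple bond in the ylide, drops to a double bond in the ring.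

By reaction energy is meant the difference between the reactant and the product, each at its lowest located minimum; the geometries come from B3LYP-D3(BJ)/def2-SVP and stay the same at both levels; electronic energies in the gas phase are used throughout. For this step the calculation gives a reaction energy of -56.0 kcal/mol at B3LYP/def2-SVP and of -58.4 kcal/mol at B3LYP-D3(BJ)/def2-SVP; that is a shift of -2.4 kcal/mol. Over 77 counted steps of this class, the median shift is -2.1 kcal/mol, with eight of ten between -3.1 kcal/mol and -0.8 kcal/mol; this step, one of those counted, lies inside that span. With a further step of this class in hand, the estimate of the reaction energy at B3LYP-D3(BJ)/def2-SVP is the value at B3LYP/def2-SVP less 2.1 kcal/mol, usually to within 1.3 kcal/mol, that span's farthest reach from its median; that margin is on the change of level alone; a margin of more than half the median (1.3 kcal/mol on 2.1 kcal/mol) leaves the sign of the shift settled in eight cases of ten and its size open between -3.1 kcal/mol and -0.8 kcal/mol: what carries over is which way, not how far. This step by the rule: -56.0 kcal/mol less 2.1 kcal/mol comes to -58.1 kcal/mol, where B3LYP-D3(BJ)/def2-SVP gives -58.4 kcal/mol; the difference, 0.3 kcal/mol, is inside the margin; taken over unchanged, the value at B3LYP/def2-SVP would lie 2.4 kcal/mol from the one at B3LYP-D3(BJ)/def2-SVP.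

How often such an estimate holds was counted on some computed cases of the class; for further cases it may hold less often.

B3LYP-D3(BJ)/def2-SVP puts this step's reaction energy too high: on the same geometries ωB97M-V/def2-TZVP gives -66.2 kcal/mol.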